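`Clc1ccc([N:4]=[N+:2]=[N-:8])cc1.CC(=O)OC[C:7]#[C:3]C`

Five atoms make the ring in which the bonds change at the saddle point: N4, N2 and N8 of the azide, C7 and C3 of the alkyne, in the step `Clc1ccc([N:4]=[N+:2]=[N-:8])cc1.CC(=O)OC[C:7]#[C:3]C>>CC(=O)OC[c:7]1[n:8][n:2][n:4](-c2ccc(Cl)cc2)[c:3]1C`. Read the ends of the two partners. N4 carries the chlorinated benzene ring and meets C3, which carries the methyl group, so N4-C3 is a new bond. N8 is the end nitrogen of the azide and meets C7, which carries the methylene with the ester group on it, so N8-C7 is the other new bond. Two bonds form, and the right-hand side has a five-membered ring with N2 between N4 and N8.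

The step drawn here, read from left to right, is a 1,3-dipolar cycloaddition of an azide to an alkyne.

The saddle point and the minima on both sides were optimised at B3LYP-D3(BJ)/def2-SVP, and each of the other levels here is a single point on those geometries. What does each other level do to the barrier of this saddle point? How high does the barrier stand at each level? And what does each level give for the reaction energy?

Unless something else is named, barriers are counted from the separated molecules and given in electronic energy, in the gas phase, at B3LYP-D3(BJ)/def2-SVP. I go one functional after another, and inside a functional one basis set after another, starting with the geometry's functional. For that functional on its first other basis set, set against B3LYP-D3(BJ)/def2-SVP, B3LYP-D3(BJ)/6-31G(d)//B3LYP-D3(BJ)/def2-SVP lowers the barrier, counted from the separated molecules, by 1.7 kcal/mol; both barriers are in electronic energy in the gas phase. On its second other basis set, set against B3LYP-D3(BJ)/def2-SVP, B3LYP-D3(BJ)/def2-TZVP//B3LYP-D3(BJ)/def2-SVP raises the barrier, counted from the separated molecules, by 3.3 kcal/mol; both barriers are in electronic energy in the gas phase. A new functional comes in next, on the first of those basis sets: set against B3LYP-D3(BJ)/def2-SVP, M06-2X/6-31G(d)//B3LYP-D3(BJ)/def2-SVP raises the barrier, counted from the separated molecules, by 4.1 kcal/mol; both barriers are in electronic energy in the gas phase. The last functional starts on the geometry's own basis set, where set against B3LYP-D3(BJ)/def2-SVP, PBE0-D3(BJ)/def2-SVP//B3LYP-D3(BJ)/def2-SVP moves the barrier, counted from the separated molecules, by 0.4 kcal/mol: the two values count as about the same; both barriers are in electronic energy in the gas phase. On the second of those basis sets, set against B3LYP-D3(BJ)/def2-SVP, PBE0-D3(BJ)/def2-TZVP//B3LYP-D3(BJ)/def2-SVP raises the barrier, counted from the separated molecules, by 3.0 kcal/mol; both barriers are in electronic energy in the gas phase.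

Now the barriers themselves, same order of levels, with the geometry's own level at the head. The barrier in electronic energy above the separated molecules in the gas phase, always with the saddle point and the minima on both sides as optimised at B3LYP-D3(BJ)/def2-SVP, comes to 13.2 kcal/mol at B3LYP-D3(BJ)/def2-SVP, 11.5 kcal/mol at B3LYP-D3(BJ)/6-31G(d), 16.5 kcal/mol at B3LYP-D3(BJ)/def2-TZVP, 17.3 kcal/mol at M06-2X/6-31G(d), 13.6 kcal/mol at PBE0-D3(BJ)/def2-SVP and 16.2 kcal/mol at PBE0-D3(BJ)/def2-TZVP.

Now the reaction energies, in that order again. At the head stands a reaction energy that comes to -73.0 kcal/mol between the separate, relaxed molecules of the two sides, in electronic energy at B3LYP-D3(BJ)/def2-SVP in the gas phase. Next in line come a reaction energy that comes to -74.6 kcal/mol between the separate, relaxed molecules of the two sides, in electronic energy at B3LYP-D3(BJ)/6-31G(d)//B3LYP-D3(BJ)/def2-SVP in the gas phase and a reaction energy that comes to -65.0 kcal/mol between the separate, relaxed molecules of the two sides, in electronic energy at B3LYP-D3(BJ)/def2-TZVP//B3LYP-D3(BJ)/def2-SVP in the gas phase. The new functional brings a reaction energy that comes to -78.5 kcal/mol between the separate, relaxed molecules of the two sides, in electronic energy at M06-2X/6-31G(d)//B3LYP-D3(BJ)/def2-SVP in the gas phase. Closing the line are a reaction energy that comes to -81.4 kcal/mol between the separate, relaxed molecules of the two sides, in electronic energy at PBE0-D3(BJ)/def2-SVP//B3LYP-D3(BJ)/def2-SVP in the gas phase and a reaction energy that comes to -75.2 kcal/mol between the separate, relaxed molecules of the two sides, in electronic energy at PBE0-D3(BJ)/def2-TZVP//B3LYP-D3(BJ)/def2-SVP in the gas phase.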